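`CC(C)O/[CH:8]=[CH:9]\[CH2:6][O:3][C:5]#[N:2]>>CC(C)O[C@@H:8]([CH:9]=[CH2:6])[N:2]=[C:5]=[O:3]`

`CC/[CH:8]=[CH:9]\[CH2:6][O:3][C:5]#[N:2]>>CC[C@H:8]([CH:9]=[CH2:6])[N:2]=[C:5]=[O:3]`

One class holds both reactions shown: taken from left to right as drawn, either one is a [3,3]-sigmatropic rearrangement of an allylic cyanate or thiocyanate to an isocyanate or isothiocyanate.

What stays the same in the isopropoxy member and the ethyl member is the working part of each molecule. On the left-hand side stands an allylic cyanate: the methylene carbon C6 carries O3, O3 carries C5, and C5 is tied to N2 by a triple bond. C6 is joined to C9, and C9 is double-bonded to C8. On the right-hand side stands an isocyanate: the chain of N2, C5 and O3 is attached to C8 through N2, and C6 is the terminal carbon of a vinyl group.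

The right-hand side has a new bond, N2-C8, and O3-C6 is gone. Drawn bond orders differ as well. C9-C8 drops to a single bond. C6-C9 rises to a double bond. C5-O3 rises to a double bond. N2-C5 is triple on the left-hand side and double on the right-hand side.

The one group that is changed is the substituent on C8: the isopropoxy member has an isopropoxy group there, tied through its oxygen, and the ethyl member has an ethyl group, tied through carbon. On both sides the group sits directly on C8, an atom whose bonds change.

Which member has the lower, that is the more negative, reaction energy is said only for differences above 1.0 kcal/mol; both reaction energies are defined alike: the difference between the reactant and the product, each at its lowest located minimum, with the left-hand side subtracted; neither the level nor the medium changes: each number is a reaction energy at B3LYP-D3(BJ)/def2-SVP in the gas phase; neither kind of energy has structures of its own: structures and harmonic frequencies are those of B3LYP-D3(BJ)/def2-SVP; in the zero-point-corrected energy each molecule's electronic energy is raised by the zero-point energy of its harmonic vibrations.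

In electronic energy, -25.0 kcal/mol is computed as the reaction energy of the isopropoxy member, -29.9 kcal/mol as that of the ethyl member, so that the ethyl member lies 4.9 kcal/mol lower.

In the zero-point-corrected energy the reaction energy of the isopropoxy member is -25.2 kcal/mol and that of the ethyl member -30.0 kcal/mol; the difference comes to 4.8 kcal/mol, and the lower value belongs to the ethyl member.

The difference, the ethyl member's reaction energy less the isopropoxy member's, is what a formal exchange would cost or give: the ethyl member's reaction forwards together with the isopropoxy member's backwards.

The step from electronic energy to the zero-point-corrected energy changes the reaction energy of the isopropoxy member by -0.2 kcal/mol and that of the ethyl member by -0.1 kcal/mol: the difference goes from -4.9 kcal/mol to -4.8 kcal/mol, a change of 0.1 kcal/mol.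

For 205 pairs from 147 reactions of the class, the median shift of a reaction energy is 0.4 kcal/mol in size, the median change of a difference 0.2 kcal/mol; eight in ten differences change by 0.4 kcal/mol or less; ranking is possible in electronic energy for 151 pairs: in the zero-point-corrected energy the ranking comes out the same in 148, opposite in none, too close to call in 3; that count includes this pair.

For one more pair from the class, estimate the difference in the zero-point-corrected energy by the one in electronic energy; eight times out of ten the two lie within 0.4 kcal/mol; the ranking is kept in 148 of 151 ranked pairs; single reaction energies are shifted at least twice as much, 0.4 kcal/mol against 0.2 kcal/mol in the median; the counts compare one setting with the other and give no verdict on the harmonic treatment.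

The rule, applied to this pair, misses by 0.1 kcal/mol, within the 0.4 kcal/mol allowed; and the ethyl member keeps the lower reaction energy from electronic energy to the zero-point-corrected energy.

How often such an estimate holds was counted on some computed cases of the class; for further cases it may hold less often.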